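We have two bonds to settle in `CO[B:1](OC)[C@@H:9]1[CH:3]=[CH:5][CH:6]=[C:7]1CC#N>>CO[B:1](OC)[C@:7]1(CC#N)[CH:9]=[CH:3][CH:5]=[CH:6]1`: B1-C9 has to break and B1-C7 has to form. The step drawn here, read from left to right, is a [1,5]-sigmatropic shift of a boryl group around a cyclopentadiene ring.

Let us read the ring on the board. It has five carbons: C9, C3, C5, C6 and C7. The boron, with its two methoxy groups, stands on C9, and C7 carries the cyanomethyl group. C9 and C7 are neighbours in the ring, so the boron has to pass from one ring carbon to the next, and the double bonds of the ring have to shift. C9-C3 rises to a double bond and C6-C5 rises to a double bond in the same step. C7-C6 drops to a single bond, and C5-C3 drops to a single bond.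

The saddle point and the minima on both sides were optimised at B3LYP-D3(BJ)/def2-SVP, and every other level here is a single point on those geometries. Our questions are plain ones. How high is the barrier for this shift? What does each of the other levels do to that number? And where does the product lie against the reactant? Energies are given in electronic energy at B3LYP-D3(BJ)/def2-SVP in the gas phase, unless something else is named, and a barrier is counted from the reactant at its lowest located minimum.

We begin with a change of basis set alone: going from B3LYP-D3(BJ)/def2-SVP to B3LYP-D3(BJ)/def2-TZVP//B3LYP-D3(BJ)/def2-SVP, in electronic energy in the gas phase, moves the barrier, counted from the reactant at its lowest located minimum, by 0.7 kcal/mol, which counts as about the same. Now we change the functional and keep the basis set: going from B3LYP-D3(BJ)/def2-SVP to ωB97X-D/def2-SVP//B3LYP-D3(BJ)/def2-SVP, in electronic energy in the gas phase, moves the barrier, counted from the reactant at its lowest located minimum, by 0.7 kcal/mol, which counts as about the same. Then functional and basis set change in one move: going from B3LYP-D3(BJ)/def2-SVP to M06-2X/6-311+G(d,p)//B3LYP-D3(BJ)/def2-SVP, in electronic energy in the gas phase, lowers the barrier, counted from the reactant at its lowest located minimum, by 1.2 kcal/mol.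

With the shifts on the board, we write down the barriers themselves, starting from the level of the geometry. For the passage of the boron, the calculation gives a 21.9 kcal/mol barrier above the reactant at its lowest located minimum, in electronic energy at B3LYP-D3(BJ)/def2-SVP in the gas phase. Next on the board stands a 22.6 kcal/mol barrier above the reactant at its lowest located minimum, in electronic energy at B3LYP-D3(BJ)/def2-TZVP//B3LYP-D3(BJ)/def2-SVP in the gas phase. Then we write a 21.2 kcal/mol barrier above the reactant at its lowest located minimum, in electronic energy at ωB97X-D/def2-SVP//B3LYP-D3(BJ)/def2-SVP in the gas phase. The last entry in this column is a 20.7 kcal/mol barrier above the reactant at its lowest located minimum, in electronic energy at M06-2X/6-311+G(d,p)//B3LYP-D3(BJ)/def2-SVP in the gas phase.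

Now the far end of the path, the product set against the reactant, in the same order. We start this second column with a 4.2 kcal/mol reaction energy between the reactant and the product, each at its lowest located minimum, in electronic energy at B3LYP-D3(BJ)/def2-SVP in the gas phase. Beneath it goes a 3.8 kcal/mol reaction energy between the reactant and the product, each at its lowest located minimum, in electronic energy at B3LYP-D3(BJ)/def2-TZVP//B3LYP-D3(BJ)/def2-SVP in the gas phase. Then comes a 4.1 kcal/mol reaction energy between the reactant and the product, each at its lowest located minimum, in electronic energy at ωB97X-D/def2-SVP//B3LYP-D3(BJ)/def2-SVP in the gas phase. The column closes with a 3.0 kcal/mol reaction energy between the reactant and the product, each at its lowest located minimum, in electronic energy at M06-2X/6-311+G(d,p)//B3LYP-D3(BJ)/def2-SVP in the gas phase.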